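Let us look at what sits on the reacting atoms in `FC(F)[CH2:1][OH:6].FC(F)[C:8](c1ccncc1)=[O:5]>>FC(F)[CH:1]=[O:6].FC(F)[C@H:8](c1ccncc1)[OH:5]`. C1 carries a difluoromethyl group, the hydroxyl oxygen O6 with H6, H1 and one further hydrogen. C8 carries a difluoromethyl group, a pyridine ring and the carbonyl oxygen O5. Reading across the arrow, we see two bonds form, H1-C8 and H6-O5, and two break, H1-C1 and O6-H6. On the right-hand side, C1-O6 gains double-bond character and C8-O5 drops to a single bond.

The step drawn here, read from left to right, is an uncatalysed transfer of two hydrogens from an alcohol to a carbonyl group.

What should we look for from the structures alone? The forecaster reasoned that the difluoromethyl group on C1 would make H1 a poorer hydride donor. It reasoned that the difluoromethyl group on C8 and the pyridine ring would make C8 a better hydride acceptor. The forecaster concluded that the deactivated carbon losing the hydride would weigh heaviest on the barrier. For the overall energy, the forecaster expected a cost from the lost conjugation between carbonyl and ring. It judged an aldehyde carbonyl to be less stabilised than a ketone carbonyl. The forecaster thought that the new alcohol would gain some stabilisation from the ring and the fluorines, but that this would not repay the cost. The step should therefore end uphill.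

Now we want numbers. Here the level is ωB97M-V/def2-TZVP//B3LYP-D3(BJ)/def2-SVP in the gas phase, energies are told in electronic energy and a barrier is measured from the separated molecules, save where something else is named. The calculation finds a 32.9 kcal/mol barrier above the separated molecules, in electronic energy at ωB97M-V/def2-TZVP//B3LYP-D3(BJ)/def2-SVP in the gas phase. The blind forecast of 42.0 kcal/mol for the barrier in electronic energy above the separated molecules at ωB97M-V/def2-TZVP//B3LYP-D3(BJ)/def2-SVP in the gas phase lies 9.1 kcal/mol over the calculated value.

Let us walk through the kinds of energy for this same saddle point. With zero-point energy included, we have a 29.4 kcal/mol barrier above the separated molecules, in electronic energy with zero-point energy at ωB97M-V/def2-TZVP//B3LYP-D3(BJ)/def2-SVP in the gas phase. Enthalpy comes next, with a 28.8 kcal/mol barrier above the separated molecules, in enthalpy at ωB97M-V/def2-TZVP//B3LYP-D3(BJ)/def2-SVP in the gas phase. The free energy brings us to a 42.3 kcal/mol barrier above the separated molecules, in free energy (harmonic, 1 atm) at ωB97M-V/def2-TZVP//B3LYP-D3(BJ)/def2-SVP in the gas phase.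

The treatment of low modes after Grimme gives each vibration an entropy between that of a harmonic oscillator and that of a free rotor, closer to the rotor the softer the vibration, while zero-point energy and enthalpy stay harmonic. On that treatment we write down a 43.4 kcal/mol barrier above the separated molecules, in free energy (low modes after Grimme, 1 atm) at ωB97M-V/def2-TZVP//B3LYP-D3(BJ)/def2-SVP in the gas phase. Changing the standard state, we note a 40.4 kcal/mol barrier above the separated molecules, in free energy (harmonic, 1 M) at ωB97M-V/def2-TZVP//B3LYP-D3(BJ)/def2-SVP in the gas phase. The same change with the Grimme treatment leaves us a 41.5 kcal/mol barrier above the separated molecules, in free energy (low modes after Grimme, 1 M) at ωB97M-V/def2-TZVP//B3LYP-D3(BJ)/def2-SVP in the gas phase.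

Where does the step lead? The computed path shows a reaction energy that comes to 7.5 kcal/mol between the minima at the two ends of the path, in electronic energy at ωB97M-V/def2-TZVP//B3LYP-D3(BJ)/def2-SVP in the gas phase. Beside it we write a reaction energy that comes to 10.1 kcal/mol between the minima at the two ends of the path, in electronic energy at B3LYP-D3(BJ)/def2-SVP in the gas phase. The calculation also has a reaction energy that comes to 4.5 kcal/mol between the separate, relaxed molecules of the two sides, in electronic energy at ωB97M-V/def2-TZVP//B3LYP-D3(BJ)/def2-SVP in the gas phase. The blind forecast of 6.0 kcal/mol for the reaction energy in electronic energy between the separate, relaxed molecules of the two sides at ωB97M-V/def2-TZVP//B3LYP-D3(BJ)/def2-SVP in the gas phase lies 1.5 kcal/mol over the calculated value and counts as a hit.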